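How high is the barrier of the step `N[N:4]([CH:3]=O)[CH2:8][OH:6]>>N[N:4]=[CH2:8].O=[CH:3][OH:6]`, and what margin do I keep when I estimate a further step of its kind?

The ring of atoms in which the bonds change has four members at the saddle point: C3, N4, C8 and O6. Sorted by what happens to the bonds, this step stands with steps that start from one molecule, from two public data sets, recomputed at one level, in which likewise a carbon-oxygen bond forms, a carbon-nitrogen bond breaks, a carbon-oxygen bond breaks and a carbon-nitrogen single bond becomes a double bond. For the class it counts which bonds change and which of them share an atom, nothing else in the molecule; no member has more than 10 non-hydrogen atoms.

Now the reactant. It is one open-chain molecule built round N4, a nitrogen with three neighbours. One neighbour is a second nitrogen, the amino group. Another is C3, the carbon of a formyl group, which bears a hydrogen and a doubly bonded oxygen. The third is C8, a methylene carbon, which bears two hydrogens and the hydroxyl oxygen O6. O6 carries one hydrogen.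

Four bonds change. C3-O6 forms, a new bond between the hydroxyl oxygen and the formyl carbon. N4-C3 breaks, and C8-O6 breaks. C8-N4 rises to a double bond. The products are two molecules. One is formic acid, in which C3 now bears O6 as its hydroxyl group. The other is formaldehyde hydrazone, with C8 as its methylene end and the amino group on N4.

Both barriers count from the minimum at the reactant end of the path, at B3LYP-D3(BJ)/def2-SVP in the gas phase, with geometries and harmonic frequencies of that level; in this class one molecule passes through the saddle point. The zero-point energy is the vibrational energy left at absolute zero; the saddle point's share less the starting point's is added to the electronic barrier. In electronic energy the barrier is 62.1 kcal/mol, with zero-point energy 59.8 kcal/mol: this step's correction comes to -2.3 kcal/mol. Four in five of 134 counted steps of the class show a correction from -4.0 kcal/mol to -2.3 kcal/mol, median -3.2 kcal/mol; this step's correction lies at the upper end of that range. To estimate a further step of this class, take 3.2 kcal/mol off its electronic barrier and expect to be within 0.9 kcal/mol, as for at least four in five counted steps. The rule's answer for this step is 58.9 kcal/mol, the calculated barrier 59.8 kcal/mol; they part by 0.9 kcal/mol: inside the margin.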